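`CCO/[CH:7]=[CH:1]/[CH2:3][O:8][CH:6]=[CH2:4]`

C4-C7 forms and O8-C3 breaks in this reaction, and these are the two bonds that are made and lost outright. The reactant `CCO/[CH:7]=[CH:1]/[CH2:3][O:8][CH:6]=[CH2:4]` and the product `CCO[C@@H:7]([CH2:4][CH:6]=[O:8])[CH:1]=[CH2:3]` are isomers. The reactant is an open-chain molecule with two ether oxygens. O8 carries, on one side, a two-carbon alkene unit: C6 holds one hydrogen, and C4 is a methylene end. On its other side, O8 carries the methylene carbon C3, which is joined to C1. C1 is double-bonded to C7, and this double bond is drawn trans, with C3 on C1 and the ethoxy group on C7 on opposite sides. The oxygen of the ethoxy group is bonded directly to C7, and C7 and C1 each hold one hydrogen. The ethoxy atoms carry no labels, and none of their bonds stands among those that change. Read along the chain, the reacting atoms run C4, C6, O8, C3, C1, C7, and the chain ends C4 and C7 are the atoms that meet. These six atoms form a ring at the chair-shaped transition state. In the same step, C6-O8 rises to a double bond, C3-C1 rises to a double bond, C4-C6 drops to a single bond and C1-C7 drops to a single bond. The product is an open-chain aldehyde. C6 is its aldehyde carbon, with O8 as the carbonyl oxygen, and C4 is the methylene carbon between C6 and C7. C1 and C3 make up a terminal alkene, with C3 as its methylene end, attached through C1 to C7. The ethoxy group stays on C7 and remains an ether. C7 therefore holds four different groups: the ethoxy group, one hydrogen, the alkene unit and the aldehyde-bearing chain. The reactant has no stereocentre; in the product C7 is one, drawn with a single defined configuration. As drawn, this reaction is a Claisen-type [3,3]-sigmatropic rearrangement of an allyl vinyl or allyl aryl ether, sulfide or amine; a card of that class is counted over 55 such reactions that we have computed ourselves, each with a path that joins its two ends; all of them are computed here along the path that passes through a chair-shaped saddle point, start from a 6-substituted allyl vinyl ether, and vary in the (E) group on the end carbon of the allyl part. The level is ωB97M-V/def2-TZVP//B3LYP-D3(BJ)/def2-SVP in the gas phase, the energies are electronic, and a barrier counts from the minimum at the reactant end of the path. The card's median barrier is 31.7 kcal/mol, and eight of ten of its barriers lie between 31.0 kcal/mol and 32.4 kcal/mol. Tried on its own members, each left out in turn, the median of the others misses the calculated barrier by 0.4 kcal/mol on the mean; 100% of these estimates lie within two kcal/mol. For this reaction the estimate, the median of the other members, is 31.7 kcal/mol. The barrier from the calculation itself is 32.0 kcal/mol. Against the card's middle eight tenths this barrier lies inside the span. The estimate missed by 0.3 kcal/mol, too low; that is about as large as the card's mean error of 0.4 kcal/mol. At the saddle point, for C4-C7 the card's middle eight tenths run from 2.33 Å to 2.39 Å, the card's estimate is 2.37 Å, the calculated length 2.39 Å; for O8-C3 the card's middle eight tenths run from 1.92 Å to 2.02 Å, the card's estimate is 1.97 Å, the calculated length 2.05 Å. Judged by how far the bond changes have come, the transition state is central.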